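`COC(=O)O[C@H:1]1[CH:7]=[CH:9][CH:3]=[CH:2]1`

The reacting atoms lie in a five-membered carbon ring, and its only substituent is a methyl carbonate group, bound through one oxygen to C1, as drawn in `COC(=O)O[C@H:1]1[CH:7]=[CH:9][CH:3]=[CH:2]1>>COC(=O)O[C:1]1=[CH:7][CH:9]=[CH:3][CH2:2]1`. As drawn, from left to right, this step is a [1,5]-sigmatropic hydrogen shift. The reactant is a substituted cyclopentadiene whose ring runs C1, C7, C9, C3, C2 and back to C1. C1 is the one saturated ring carbon: it bears H1 and the carbonate oxygen, and its two ring neighbours are C7 and C2. From that oxygen the group continues to a carbonyl carbon, whose other single-bonded oxygen carries the methyl group. The remaining four ring carbons each bear one hydrogen. The double bonds of the reactant are C7-C9 and C3-C2, and a single bond joins C9 to C3. As drawn, C7 and C2 are equivalent ring positions, and the step takes the hydrogen to C2. One bond breaks and one forms: H1-C1 breaks, and H1-C2 forms. These two carbons are bonded to each other, so the hydrogen passes between direct neighbours and the connectivity of the ring and of the carbonate group stays as it was. The ring bonds respond in turn. C1-C7 rises to a double bond, and C9-C3 rises to a double bond. C7-C9 drops to a single bond, and C3-C2 drops to a single bond. In the product the carbonate oxygen stands on a doubly bonded ring carbon, C1, which carries no hydrogen, and C2 is the new saturated ring carbon, bearing the former H1 and its original hydrogen. The geometries come from B3LYP-D3(BJ)/def2-SVP; the barriers, electronic energies in the gas phase, count from the reactant at its lowest located minimum. This step's barrier reads 25.5 kcal/mol at B3LYP/def2-SVP and 25.8 kcal/mol at B3LYP-D3(BJ)/def2-SVP, a move by +0.3 kcal/mol. Its class, 502 steps computed alike, has a median of -1.2 kcal/mol for that change, with eight of ten from -2.9 kcal/mol to +0.6 kcal/mol: this step lies inside that span. A next step of this class computed alike: its barrier at B3LYP/def2-SVP plus the class's median, give or take 1.8 kcal/mol, is what to expect at B3LYP-D3(BJ)/def2-SVP: it held in eight of ten or more of these steps. Tried on this step: 24.3 kcal/mol expected, 25.8 kcal/mol found at B3LYP-D3(BJ)/def2-SVP: off by 1.5 kcal/mol, inside the allowance.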